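Which bonds have to be made and which broken in this reaction: `Br[c:2]1[n:8][n:1][cH:6][n:10][n:9]1.CO[C:4]#[CH:7]>>CO[C:4]1=[CH:7][C@:2]2(Br)[N:8]=[N:1][C@H:6]1[N:10]=[N:9]2`?

The step drawn here, read from left to right, is a Diels-Alder reaction of an azine with an alkyne.

Two bonds have to be made, C2-C7 and C6-C4, and the drawing breaks none. The azine is a bromotetrazine, a six-membered ring of C2, N8, N1, C6, N10 and N9, with four nitrogens and two carbons. C2 bears the bromine and C6 a hydrogen, and these two carbons stand opposite each other in the ring. The alkyne is methoxyethyne: C4 bears the methoxy group through its oxygen, and C7 bears a hydrogen. C2 bonds to C7, the end of the alkyne with the hydrogen, and C6 bonds to C4, the end with the methoxy group. In the drawing, C7-C4 is a triple bond in the alkyne and a double bond in the product. C2-N8, C2-N9, N1-C6 and N10-C6 each drop to a single bond, and N8-N1 and N9-N10 rise to double bonds. The product is bicyclic: C2 and C6 are its bridgeheads, linked by three bridges of two atoms each, N8-N1, N9-N10 and C7-C4.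

No structure was relaxed in a solvent model: each such model acts on the gas-phase geometries as they are; every barrier here is an electronic energy at B3LYP-D3(BJ)/def2-SVP; each barrier stands above the separated molecules. In a conductor-like polarizable continuum model of acetonitrile this step's barrier is 13.8 kcal/mol; in the SMD (solvation model based on density) continuum model of acetonitrile it is 15.4 kcal/mol: the change of model shifts the barrier by +1.6 kcal/mol. Looking at all 182 counted steps of this class, this change of model moves the barrier by +1.8 kcal/mol in the median; +1.3 kcal/mol to +2.3 kcal/mol covers eight of ten steps; this step, itself counted, lies within that span. If a further step of this class is in question, the class's rule gives that step's barrier in the SMD model of acetonitrile as the one in the conductor-like model of acetonitrile plus 1.8 kcal/mol, in most cases within 0.5 kcal/mol, the span's greatest distance from the median; the margin takes up the spread of the shift: how near a continuum model comes to a real solvent is another matter. On the present step 13.8 kcal/mol plus 1.8 kcal/mol comes out at 15.6 kcal/mol, and the calculation in the SMD model of acetonitrile has 15.4 kcal/mol; the gap, 0.2 kcal/mol, lies inside the margin; had nothing been added, 1.6 kcal/mol would lie between the two.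

How often such an estimate holds was counted on some computed cases of the class; for further cases it may hold less often.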